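Start with what the drawing offers. The diazo partner `C=[N+]=[N-]` meets the alkyne `C#CC(OC)OC`, and the whole step reads `[CH2:4]=[N+:9]=[N-:2].COC(OC)[C:5]#[CH:6]>>COC(OC)[C:5]1=[CH:6][CH2:4][N:9]=[N:2]1`. C5 of the alkyne carries the dimethyl acetal group, and C6 carries a plain hydrogen. C4 is the carbon end of the diazo unit, N2 is its nitrogen end, and N9 stands between them. C4-C6 forms, N2-C5 forms, and the product is a ring of five atoms.

The second reaction changes one thing: an ethyl group replaces one of the two hydrogens on C4. Its diazo partner is `CCC=[N+]=[N-]`, and its ring product is `CC[C@H]1C=C(C(OC)OC)N=N1`. The alkyne stays the same. The new group therefore sits directly on an atom that gets a new bond, and the two reactions go by the names hydrogen member and ethyl member.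

The forecaster reasoned that an alkyl group on C4 would raise the energy of the filled orbital of the diazo partner, and that this push should bring the barrier down. It also thought the ethyl group would steady the positive character growing on C4. The forecaster judged that the ethyl group would also get in the way where C4 meets the alkyne. The forecaster concluded that the push would outweigh that cost, and it guessed a size for the gap between the two barriers.

Unless something else is named, barriers are counted from the separated molecules and given in electronic energy, in the gas phase, at ωB97M-V/def2-TZVP//B3LYP-D3(BJ)/def2-SVP. On the order of the two members, the blind forecast that the ethyl member would have the lower barrier holds: the barrier in electronic energy above the separated molecules at ωB97M-V/def2-TZVP//B3LYP-D3(BJ)/def2-SVP in the gas phase for the hydrogen member, 14.9 kcal/mol, is higher than that for the ethyl member, 12.2 kcal/mol. The blind forecast of 2.0 kcal/mol for the gap by which the ethyl member would lie below the other, both barriers taken in electronic energy above the separated molecules at ωB97M-V/def2-TZVP//B3LYP-D3(BJ)/def2-SVP in the gas phase, came out 0.7 kcal/mol too small, which counts as a hit. In the calculation, the barrier in electronic energy above the separated molecules at ωB97M-V/def2-TZVP//B3LYP-D3(BJ)/def2-SVP in the gas phase of the ethyl member lies 2.7 kcal/mol below that of the hydrogen member.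

Now to the two transition states themselves. Charges are IAO charges and bond orders are Wiberg bond orders in the IAO basis, at B3LYP-D3(BJ)/def2-SVP. For the overall position along the path, the transition state is early in both members. The new group stands on C4. The questions go to C4-C6, then to N2-C5, and then to the charges on the ring atoms. The two members are about the same in the C4-C6 distance, the N2-C5 distance, the charge on N2, the charge on C6 and the charge on C5, all at the transition state. The atom carrying the change remains to be looked at, and there the charge on C4 at the transition state of the ethyl member, -0.13 e, is more positive than that at the transition state of the hydrogen member, -0.29 e.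

Next comes the end of the step, with the ring closed in both members: the reaction energy in electronic energy between the separate, relaxed molecules of the two sides at ωB97M-V/def2-TZVP//B3LYP-D3(BJ)/def2-SVP in the gas phase for the hydrogen member, -58.7 kcal/mol, is higher than that for the ethyl member, -60.9 kcal/mol. A second pair of barriers closes the account: the barrier in electronic energy above the separated molecules at B3LYP-D3(BJ)/def2-SVP in the gas phase for the hydrogen member, 11.5 kcal/mol, is higher than that for the ethyl member, 8.9 kcal/mol.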